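Start with the structures, and read off the groups at the reacting atoms: `C[N+:8](=[CH2:9])[C-:3](C(F)(F)F)[C:4](C1CCC1)=[O:1]>>C[N:8]1[CH2:9][O:1][C:4](C2CCC2)=[C:3]1C(F)(F)F`. The step drawn here, read from left to right, is a ring closure of an acyl azomethine ylide to a 4-oxazoline. What sits where on the left? N8 carries a methyl group and the formal positive charge, and it is double-bonded to C9, a methylene end. C3 carries the formal negative charge and the trifluoromethyl group, and a single bond joins it to N8. Beside it stands C4, a carbonyl carbon with a cyclobutyl group, and O1 is its oxygen. Which bond is new? C9-O1 forms, joining the methylene end to the carbonyl oxygen. Does any bond break as drawn? None does, and the step makes one new bond. What happens to the bonds already there? N8-C9 drops to a single bond, C4-O1 drops to a single bond, and C3-C4 rises to a double bond. What do you have on the right? You have a molecule with no formal charges and a ring of five atoms: N8, C9, O1, C4 and C3. As its zero a barrier has the reactant at its lowest located minimum; nothing was optimised in a solvent model: the gas-phase geometries are kept, and the energy in such a model is computed on them as they are; the level is B3LYP-D3(BJ)/def2-SVP throughout, and the kind of energy is electronic. For this step a barrier of 5.0 kcal/mol in a conductor-like polarizable continuum model of acetonitrile stands beside one of 4.4 kcal/mol in the SMD (solvation model based on density) continuum model of acetonitrile, a shift of -0.6 kcal/mol with the change of model. Among the steps counted for the class, 43 in all, the shift of the barrier has -0.5 kcal/mol as its median and -0.7 kcal/mol to -0.4 kcal/mol as the span of eight in ten; this step, itself counted, lies within that span. For a further step that belongs to this class, take 0.5 kcal/mol off its barrier in the conductor-like model of acetonitrile to estimate the one in the SMD model of acetonitrile, plus or minus 0.2 kcal/mol (so far does the span reach from its median); the margin is on the shift alone, not on how true either model is. For the step at hand, 5.0 kcal/mol less 0.5 kcal/mol gives 4.5 kcal/mol, while the SMD model of acetonitrile gives 4.4 kcal/mol, so that 0.1 kcal/mol lies between the two, inside the margin; with nothing taken off the gap would be 0.6 kcal/mol.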